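I start at the reactant end. Every bond stands as drawn on the left of the arrow. The whole step reads `C[C:7]#[N+:5][N-:6]c1ccc(F)cc1.COC(=O)[C:3]#[N:9]>>COC(=O)[c:3]1[n:6](-c2ccc(F)cc2)[n:5][c:7](C)[n:9]1`.

As drawn, from left to right, this step is a 1,3-dipolar cycloaddition of a nitrile imine to a cyano group.

I take the nitrile imine atom by atom. C7 carries a methyl group. C7 is triply bonded to N5. N5 bears the formal plus charge. N6 is singly bonded to N5 and bears the formal minus charge. N6 also carries a para-fluorophenyl group. Now the cyano group. C3 is triply bonded to N9. C3 also carries the ester group, a methyl ester.

Now I cross the arrow. The product holds a five-membered ring. Its atoms run C3, N6, N5, C7, N9 and back to C3. The methyl group stays on C7, the ester group on C3 and the para-fluorophenyl group on N6. Two bonds form: C7-N9 and N6-C3. C7-N5 is triple on the left and a ring bond on the right. N9-C3 is triple on the left and a ring bond on the right. On the left C7 has two neighbours, the methyl carbon and N5. In the ring C7 has three: the methyl carbon, N5 and N9. C3 has two neighbours on the left, the ester carbon and N9. In the ring it has three: the ester carbon, N9 and N6.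

I want numbers now, and numbers need a setting. The setting, unless another is named: electronic energy, B3LYP-D3(BJ)/def2-SVP, the gas phase, with a barrier measured from the complex of the two partners. By bond order is meant the Wiberg bond order in the IAO basis. I watch two pairs of atoms from here on: C7 with N9, and N6 with C3.

Where does the transition state lie? The transition state comes at 27% of the stretch of the path in which the bonds change. I look at C7-N9 and N6-C3 there: the point at 27% of the stretch of the path in which the bonds change has an electronic energy at B3LYP-D3(BJ)/def2-SVP in the gas phase of 8.7 kcal/mol above the complex of the two partners, with 2.11 Å for C7-N9 (bond order 0.27), 2.30 Å for N6-C3 (0.19).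

How high is the barrier there? The calculation gives a barrier that comes to 8.7 kcal/mol above the complex of the two partners, in electronic energy at B3LYP-D3(BJ)/def2-SVP in the gas phase. I set beside it a barrier that comes to 10.5 kcal/mol above the complex of the two partners, in electronic energy at ωB97M-V/def2-TZVP//B3LYP-D3(BJ)/def2-SVP in the gas phase.

How far have the bond changes come at the transition state? Judged by how far the bond changes have come at the transition state, 18% on average (under 40% early, over 60% late), the transition state is early; the per cent of the stretch says where it lies on the way, which is another measure. Along the path the bonds change in one stage.

What stands at C7-N9 and N6-C3 at the close of the stretch? The point at 100% of the stretch of the path in which the bonds change has an electronic energy at B3LYP-D3(BJ)/def2-SVP in the gas phase of 57.1 kcal/mol below the complex of the two partners, with 1.39 Å for C7-N9 (bond order 1.24), 1.42 Å for N6-C3 (1.18).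

The path goes on beyond the point at 100% of that stretch: the energy there is still 13.6 kcal/mol above the minimum at the product end of the path. In the calculation the step has a -70.7 kcal/mol reaction energy between the minima at the two ends of the path, in electronic energy at B3LYP-D3(BJ)/def2-SVP in the gas phase.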